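Student: How close can someone get to the barrier and the transition state of this reaction from the drawn structures alone?

Tutor: Begin with what the forecaster could see, and what not. It had the two structures, the list of bonds that change, the method and the question. It had no energy, no length and no bond order from the calculation. The reaction as drawn is `N#[C:8][N+:9]#[C-:5].C=[C:7]=[O:3]>>C=[C:7]([O:3][C:5]#[N:9])[C:8]#N`. To fix the names, partner A is `[C-:5]#[N+:9][C:8]#N`, which bears C5, C8 and N9, and partner B is `C=[C:7]=[O:3]`, which bears O3 and C7. The product is `C=[C:7]([C:8]#N)[O:3][C:5]#[N:9]`. Reading the drawings, O3-C5 forms, C7-C8 forms and C8-N9 breaks, all in the same step, and the reacting atoms form a ring of five atoms at the transition state.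

Now the reasoning. The forecaster mistakenly pictured the step as an insertion of partner B into the bond between the cyano carbon and the isocyanide nitrogen of partner A; that bond does break, but O3 joins the isocyanide carbon C5, not the nitrogen. The forecaster argued that the reorganisation of multiply bonded systems on both partners should cost energy. It expected a strong driving force, and it thought that the central carbon of partner B would readily accept the cyano carbon. The forecaster concluded that these two features should keep the barrier down, while the carbon-nitrogen bond that must be given up would keep it from vanishing. For the geometry, the forecaster assumed that making and breaking would go hand in hand. The new carbon-carbon bond was expected to be partly made, and the breaking bond was expected to be clearly stretched. A saddle point midway between the two ends was what the forecaster inferred.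

Then the calculation, starting with the geometry. At the saddle point the optimised structure has C7-C8 measuring 1.92 Å at the transition state, against C7-C8 measuring 1.43 Å at the product end of the path. The blind forecast of 2.05 Å for C7-C8 at the transition state came out 0.13 Å too long, which counts as a hit. The bond that must be given up comes next: the calculation finds C8-N9 measuring 1.37 Å, beside C8-N9 measuring 1.31 Å at the reactant end of the path. On this length, the blind forecast of 1.75 Å for C8-N9 at the transition state came out 0.38 Å too long.

For the energy a convention is needed: energies are given in electronic energy at M06-2X/def2-TZVP//B3LYP-D3(BJ)/def2-SVP in the gas phase, unless something else is named, and a barrier is counted from the separated molecules. Across the methods, the barrier in electronic energy above the separated molecules in the gas phase, always with the saddle point and the minima on both sides as optimised at B3LYP-D3(BJ)/def2-SVP, comes to 65.4 kcal/mol at B3LYP-D3(BJ)/def2-SVP, 68.6 kcal/mol at ωB97M-V/def2-TZVP and 70.5 kcal/mol at M06-2X/def2-TZVP. The blind forecast of 28.0 kcal/mol for the barrier in electronic energy above the separated molecules at M06-2X/def2-TZVP//B3LYP-D3(BJ)/def2-SVP in the gas phase came out 42.5 kcal/mol too low.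

What remains is how far each bond has come. A word on the measure: by bond order is meant the Wiberg bond order in the IAO basis, by charge the IAO charge, at B3LYP-D3(BJ)/def2-SVP. Bond by bond, O3-C5 stands at 81% of its change in bond order at the transition state, and C7-C8 stands at 35% of its change in bond order. For the breaking bond, C8-N9 stands at 2% of its change in bond order. Bond making thus runs ahead of bond breaking, against the guess that the two would go hand in hand. Over all of them, the three forming and breaking bonds have made 39% of their change in bond order on average. As to where the saddle point lies on the path, the blind forecast that the transition state would be central does not hold: this is an early transition state.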